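Two bonds carry the change of connectivity in `C[N:2](C)[CH2:8][N:3]=[C:4](N)N>>C[N:2](C)[C:4](N)(N)[N:3]=[CH2:8]`: N2-C4 forms and C8-N2 breaks. In the reactant `C[N:2](C)[CH2:8][N:3]=[C:4](N)N` the dimethylamino nitrogen N2 is held by the methylene carbon C8, which is bonded in turn to the imine nitrogen N3; N3 is doubly bonded to C4, the carbon that bears two amino groups. In the product `[CH2:8]=[N:3][C:4](N)(N)[N:2](C)C` N2 is attached to C4, so that C4 holds four single bonds to nitrogen. C4-N3 drops to a single bond, and C8-N3 rises to a double bond, leaving C8 as a terminal methylene end. The dimethylamino group thus moves across the three-atom unit made of C8, N3 and C4, from one end carbon to the other.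

At the saddle point the reacting atoms N2, C8, N3 and C4 form a ring of four atoms. The saddle point and the minima on both sides of it were optimised at B3LYP-D3(BJ)/def2-SVP in the gas phase; every other level enters as a single point on those structures. How high is the barrier of such a shift, and how does the product end stand against the reactant end? How does each of these numbers differ from one level to another?

An energy convention is needed at this point: what follows is electronic energy at B3LYP-D3(BJ)/def2-SVP in the gas phase wherever nothing else is named, with each barrier counted from the minimum at the reactant end of the path. For the height of the saddle point the calculation gives a 63.6 kcal/mol barrier in electronic energy above the minimum at the reactant end of the path at B3LYP-D3(BJ)/def2-SVP in the gas phase. The two ends of the path are separated by a reaction energy in electronic energy between the minima at the two ends of the path at B3LYP-D3(BJ)/def2-SVP in the gas phase that comes to 20.6 kcal/mol.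

The nearest level by name leaves out the dispersion term alone. It yields a 66.3 kcal/mol barrier in electronic energy above the minimum at the reactant end of the path at B3LYP/def2-SVP//B3LYP-D3(BJ)/def2-SVP in the gas phase, and at B3LYP-D3(BJ)/def2-SVP, in electronic energy, the D3(BJ) dispersion term lowers the barrier, counted from the minimum at the reactant end of the path, by 2.7 kcal/mol. Its value for the step as a whole is a reaction energy in electronic energy between the minima at the two ends of the path at B3LYP/def2-SVP//B3LYP-D3(BJ)/def2-SVP in the gas phase that comes to 23.2 kcal/mol.

Next come the two levels with the triple-zeta basis set. One of them returns a 72.0 kcal/mol barrier in electronic energy above the minimum at the reactant end of the path at M06-2X/def2-TZVP//B3LYP-D3(BJ)/def2-SVP in the gas phase. Set against the geometry's own level, going from B3LYP-D3(BJ)/def2-SVP to M06-2X/def2-TZVP//B3LYP-D3(BJ)/def2-SVP, in electronic energy in the gas phase, raises the barrier, counted from the minimum at the reactant end of the path, by 8.4 kcal/mol. The same single points furnish a reaction energy in electronic energy between the minima at the two ends of the path at M06-2X/def2-TZVP//B3LYP-D3(BJ)/def2-SVP in the gas phase that comes to 19.3 kcal/mol.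

The remaining level assigns to the saddle point a 70.3 kcal/mol barrier in electronic energy above the minimum at the reactant end of the path at ωB97M-V/def2-TZVP//B3LYP-D3(BJ)/def2-SVP in the gas phase. For the product end it has a reaction energy in electronic energy between the minima at the two ends of the path at ωB97M-V/def2-TZVP//B3LYP-D3(BJ)/def2-SVP in the gas phase that comes to 18.6 kcal/mol. As for the shift, going from B3LYP-D3(BJ)/def2-SVP to ωB97M-V/def2-TZVP//B3LYP-D3(BJ)/def2-SVP, in electronic energy in the gas phase, raises the barrier, counted from the minimum at the reactant end of the path, by 6.7 kcal/mol.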